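`C[N+:7]([B-:1](F)(F)[CH2:6][C:3](c1ccccc1)=[CH2:8])=[CH2:4]`

Boron B1 carries two fluorines and the methylene carbon C6, nitrogen N7 carries a methyl group and is double-bonded to the methylene carbon C4, and a phenyl ring stands on C3, which is bonded to C6 and to the methylene end C8: `C[N+:7]([B-:1](F)(F)[CH2:6][C:3](c1ccccc1)=[CH2:8])=[CH2:4]>>C[N:7]([B:1](F)F)[CH2:4][CH2:8][C:3](c1ccccc1)=[CH2:6]`. As drawn, from left to right, this step is a transfer of the allyl group from boron to the imine carbon within the adduct of an allylborane with an imine, over a ring of six, giving an aminoborane. The reactant, `[CH2:8]=[C:3]([CH2:6][B-:1](F)(F)[N+:7](=[CH2:4])C)c1ccccc1`, has a direct bond between B1 and N7, with a formal negative charge on B1 and a formal positive charge on N7. C4 is the imine carbon and bears two hydrogens. C6 and C8 also bear two hydrogens each, C6 on a single bond to C3 and C8 on a double bond to C3. C3 bears no hydrogen: its partners are C6, C8 and a carbon of the phenyl ring. C8-C4 forms, joining the methylene end of the alkene to the imine carbon. C6-B1 breaks. C8-C3 drops to a single bond, C3-C6 rises to a double bond, and N7-C4 drops to a single bond. The product, `[CH2:6]=[C:3]([CH2:8][CH2:4][N:7](C)[B:1](F)F)c1ccccc1`, has no formal charges as drawn. In it B1 has three partners, the two fluorines and N7, and N7 has three, the methyl carbon, B1 and C4. C4 and C8 form a two-carbon link from N7 to C3, and C6 is now the methylene end of the alkene. Each barrier stands above the reactant at its lowest located minimum; no structure was relaxed in a solvent model: each such model acts on the gas-phase geometries as they are; the barriers told here are electronic energies, all at B3LYP-D3(BJ)/def2-SVP. This step's numbers are for its boat transition state. This step's barrier stands at 12.0 kcal/mol in the gas phase and at 14.9 kcal/mol in a conductor-like polarizable continuum model of acetonitrile: the change of medium shifts the barrier by +2.9 kcal/mol. In the class as counted, 81 steps, the same change of medium shifts the barrier by +2.1 kcal/mol in the median, and by +0.9 kcal/mol to +3.2 kcal/mol in eight of ten; this step, itself counted, lies within that span. If a further step of this class is in question, to get the barrier in the conductor-like model of acetonitrile, add 2.1 kcal/mol to the one in the gas phase; the margin that goes with the estimate is 1.2 kcal/mol (so far does the span reach from its median); such a margin leaves the continuum model's own error aside; more than half of the median shift is margin here (1.2 kcal/mol of 2.1 kcal/mol): the direction carries to a further step, the size much less so. With this step's own numbers the rule reads 12.0 kcal/mol plus 2.1 kcal/mol, or 14.1 kcal/mol, beside 14.9 kcal/mol computed in the conductor-like model of acetonitrile; the gap, 0.8 kcal/mol, lies inside the margin; without the 2.1 kcal/mol of the rule the gap is 2.9 kcal/mol.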